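Two bonds have to be made in `Br[C:9]#[N+:1][O-:5].CO/[CH:2]=[CH:7]/C>>CO[C@H:2]1[C:9](Br)=[N:1][O:5][C@@H:7]1C`: C9-C2 and O5-C7. Nothing is drawn as breaking outright. We read the left side with care. C9 carries the bromine and is joined to N1, and N1 is joined to O5; N1 has the positive formal charge and O5 the negative one. In the other molecule, `C/[CH:7]=[CH:2]/OC`, C2 carries the methoxy group and C7 the methyl group. Now the right side. C9 is bonded to C2, O5 is bonded to C7, and a ring of five atoms stands on the board: C2, C9, N1, O5 and C7. The formal charges are gone. C9-N1 is drawn triple on the left and double on the right, and C2-C7 drops to a single bond. As drawn, from left to right, this step is a 1,3-dipolar cycloaddition of a nitrile oxide to an alkene.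

So we have the two ends of the step, and between them a saddle point. How high does it stand? Is that one number, or does it depend on how we evaluate the energy at the very same structures? And where does the step lead once the ring is closed? We leave those open for a moment and fix our terms. What follows is electronic energy at ωB97M-V/def2-TZVP on geometries from B3LYP-D3(BJ)/def2-SVP in the gas phase, with each barrier counted from the separated molecules, wherever nothing else is named. For our saddle point the calculation arrives at a 13.1 kcal/mol barrier at ωB97M-V/def2-TZVP//B3LYP-D3(BJ)/def2-SVP in the gas phase, in electronic energy, above the separated molecules.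

Now we keep every structure as it is and change only the level at which the energy is evaluated. The barrier in electronic energy above the separated molecules in the gas phase, always with the saddle point and the minima on both sides as optimised at B3LYP-D3(BJ)/def2-SVP, comes to 7.8 kcal/mol at B3LYP-D3(BJ)/def2-SVP, 10.3 kcal/mol at PBE0-D3(BJ)/def2-TZVP, 13.1 kcal/mol at ωB97X-D/def2-SVP, 15.2 kcal/mol at ωB97X-D/def2-TZVP and 13.1 kcal/mol at ωB97M-V/def2-TZVP. Each of these can be set against the level that produced the geometries, and we go through them in turn. Starting at the top of the board, set against B3LYP-D3(BJ)/def2-SVP, PBE0-D3(BJ)/def2-TZVP//B3LYP-D3(BJ)/def2-SVP raises the barrier, counted from the separated molecules, by 2.5 kcal/mol; both barriers are in electronic energy in the gas phase. Next in the row, set against B3LYP-D3(BJ)/def2-SVP, ωB97X-D/def2-SVP//B3LYP-D3(BJ)/def2-SVP raises the barrier, counted from the separated molecules, by 5.3 kcal/mol; both barriers are in electronic energy in the gas phase. And on the following line, set against B3LYP-D3(BJ)/def2-SVP, ωB97X-D/def2-TZVP//B3LYP-D3(BJ)/def2-SVP raises the barrier, counted from the separated molecules, by 7.4 kcal/mol; both barriers are in electronic energy in the gas phase.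

That leaves our remaining question, where the step leads. The path ends with a -51.1 kcal/mol reaction energy at ωB97M-V/def2-TZVP//B3LYP-D3(BJ)/def2-SVP in the gas phase, in electronic energy, between the minima at the two ends of the path. It also shows a -41.5 kcal/mol reaction energy at B3LYP-D3(BJ)/def2-SVP in the gas phase, in electronic energy, between the minima at the two ends of the path.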